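The groups on the reacting atoms can be read straight off the drawing: `O=[C:5]1[CH2:2][C@@:7](c2c(F)c(F)c(F)c(F)c2F)(C(F)(F)F)[O:1]1>>O=[C:5]=[O:1].Fc1c(F)c(F)c([C:7](C(F)(F)F)=[CH2:2])c(F)c1F`. The step drawn here, read from left to right, is a loss of carbon dioxide from a beta-lactone ([2+2] cycloreversion to an alkene).

C7 is the busiest carbon on the left. It is bonded to O1 and C2 and carries a pentafluorophenyl ring and a trifluoromethyl group, with no hydrogen on it, and as drawn it is a stereocentre. The aryl ring has fluorine on all five free positions, and the trifluoromethyl group has three fluorines on its carbon. Next door, C2 is a methylene carbon with two hydrogens, bonded to C7 and C5. C5 is the carbonyl carbon, with its carbonyl oxygen outside the ring, and O1 is the ring oxygen between C5 and C7.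

The left side is one molecule, and its lactone ring has four atoms. The right side is two separate molecules. One is carbon dioxide, built from C5, O1 and the carbonyl oxygen. The other is an alkene with C7 as its substituted carbon, bearing the aryl ring and the trifluoromethyl group, and C2 as its methylene end.

Two bonds break: C2-C5 and C7-O1. The C2-C7 bond rises to a double bond. The O1-C5 bond rises to a double bond as well. On the right, C7 is bonded to three partners and is no longer a stereocentre, C5 is bonded to oxygen alone, and O1 has C5 as its only partner.

The geometries come from B3LYP-D3(BJ)/def2-SVP and stay the same at both levels; electronic energies in the gas phase are used throughout; a reaction energy is the difference between the separate, relaxed molecules of the two sides. From M06-2X/def2-TZVP to ωB97M-V/def2-TZVP this step's reaction energy goes from -12.5 kcal/mol to -10.4 kcal/mol; that is a shift of +2.1 kcal/mol. In this class, with 172 steps counted, the same change of level shifts the reaction energy by +1.9 kcal/mol in the median, by +1.2 kcal/mol to +2.3 kcal/mol in eight of ten; this step is among those counted and lies inside that span. On a further step of the class, the reaction energy at ωB97M-V/def2-TZVP is estimated as the one at M06-2X/def2-TZVP plus 1.9 kcal/mol, allowing 0.7 kcal/mol, that span's farthest reach from its median; the margin tells how well the one level can stand in for the other in this class, not how accurate either is. Applied to this step, the rule turns -12.5 kcal/mol into -10.6 kcal/mol (plus 1.9 kcal/mol); the value computed at ωB97M-V/def2-TZVP is -10.4 kcal/mol, a gap of 0.2 kcal/mol, inside the margin.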